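The forecaster thought of the central carbon of the ketene before anything else. The step as drawn is `C[C:7](C)=[C:3]=O.C[C:6]#[C:1]Br>>C[C:7]1(C)[C:3](=O)[C:6](C)=[C:1]1Br`. As drawn, from left to right, this step is a [2+2] cycloaddition of a ketene with an alkyne to a cyclobutenone. Partner A is `C[C:7](C)=[C:3]=O`, which bears C3 and C7, and partner B is `C[C:6]#[C:1]Br`, which bears C1 and C6. Two bonds form, C7-C1 and C3-C6. C6 carries a methyl group, C1 carries the bromine, and C7 carries two methyl groups.

Which of the two new bonds should come first? The forecaster reasoned that C3 would be the electrophilic site of the ketene. It reasoned that C3 would reach for the alkyne carbon best able to accept it, while the other alkyne carbon would develop cationic character. The forecaster argued that bonding at C6 would leave positive charge on C1 and that the bromine lone pairs could donate into the empty orbital there. It concluded that C3-C6 would be the leading bond. The forecaster thought that the two methyl groups on C7 would hinder the approach of C1 and that C7-C1 would form only as the ring closed beyond the transition state.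

How high should the climb be? The forecaster reasoned that alkynes would be poorer matches for ketenes than alkenes because the vinyl cation character at C1 would be less stabilized. It thought that the bromine and the methyl groups would partly compensate. The forecaster judged that these two effects would fix the height of the barrier.

What should the transition state look like? The forecaster expected the leading bond C3-C6 to be well developed at the saddle point. It expected C7-C1 to remain long there. The forecaster judged that a well developed first bond and an almost untouched second one would place the transition state centrally along the overall coordinate.

Now the calculation, and the energy that separates the two sides of the drawing. The level is ωB97M-V/def2-TZVP//B3LYP-D3(BJ)/def2-SVP in the gas phase and the energies are given in electronic energy, unless something else is named; a barrier is counted from the separated molecules. Across the step the calculation places a reaction energy of -52.7 kcal/mol in electronic energy between the separate, relaxed molecules of the two sides at ωB97M-V/def2-TZVP//B3LYP-D3(BJ)/def2-SVP in the gas phase.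

Next, what does the climb cost each partner? The 28.7 kcal/mol of electronic energy to distort partner A, the 9.8 kcal/mol of electronic energy to distort partner B and the electronic interaction energy of -18.5 kcal/mol between them add up to the barrier of 20.0 kcal/mol in electronic energy above the separated molecules at B3LYP-D3(BJ)/def2-SVP in the gas phase. The electronic distortion energy of partner B at B3LYP-D3(BJ)/def2-SVP in the gas phase, 9.8 kcal/mol, is smaller than that of partner A, 28.7 kcal/mol. On the frontier orbitals, the gap from the HOMO of partner A to the LUMO of partner B at B3LYP-D3(BJ)/def2-SVP, 6.2 eV, and the gap from the HOMO of partner B to the LUMO of partner A at B3LYP-D3(BJ)/def2-SVP, 6.1 eV, are about the same. The height of the climb itself comes to a barrier of 27.7 kcal/mol in electronic energy above the separated molecules at ωB97M-V/def2-TZVP//B3LYP-D3(BJ)/def2-SVP in the gas phase. The blind forecast of 27.0 kcal/mol for the barrier in electronic energy above the separated molecules at ωB97M-V/def2-TZVP//B3LYP-D3(BJ)/def2-SVP in the gas phase came out 0.7 kcal/mol too low, which counts as a hit.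

Where do the two forming bonds stand at the saddle point? The optimised structure has C7-C1 at 2.84 Å at the transition state. The forecast of 2.75 Å for C7-C1 came out 0.09 Å too short, which counts as a hit. Now the other forming bond. The same structure holds C3-C6 at 1.73 Å. The forecast of 2.05 Å for C3-C6 came out 0.32 Å too long.

How far have the bonds come in their change? The bond orders are of Wiberg's kind, in the IAO basis and the charges are IAO charges, at B3LYP-D3(BJ)/def2-SVP. In the drawing C7-C3 drops to a single bond. C6-C1 is drawn triple in partner B and double in the product. The calculation has C7-C3 with a bond order of 1.46 at the transition state and C6-C1 with a bond order of 2.18. For the forming bonds it has C7-C1 with a bond order of 0.15 and C3-C6 with a bond order of 0.57. C7-C1 has made 16% of its change in bond order, and C3-C6 has made 56% of its change in bond order. On average the two forming bonds stand at 36% of their change in bond order. The blind forecast that the transition state would be central does not hold: this is an early transition state.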